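`CO[C@H:2]1[CH:7]=[C:5](C=O)[C:4]1=O`

I read the groups first. A methoxy group and a hydrogen sit on C2. A formyl group sits on C5. C4 is the ring carbonyl carbon, and C7 carries one hydrogen. The ring has four atoms.

Here is the step as drawn: `CO[C@H:2]1[CH:7]=[C:5](C=O)[C:4]1=O>>CO/[CH:2]=[CH:7]\[C:5](C=O)=[C:4]=O`.

I compare the two sides. C4-C2 breaks. No bond forms. C7-C2 rises to a double bond. C5-C7 drops to a single bond. C4-C5 rises to a double bond, and C4 ends as the middle carbon of a ketene.

As drawn, from left to right, this step is an electrocyclic ring opening of a cyclobutenone to a vinylketene.

What would the structures alone suggest? The forecaster assumed that the methoxy lone pair should feed into the breaking bond and ease the barrier, which is probably mistaken here: that help goes with outward rotation, and the drawn Z product needs the methoxy group to turn inward. The formyl group should stay conjugated throughout and help the transition state. The forecaster expected these two effects to bring the barrier down.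

Now I need a real number. The level is ωB97M-V/def2-TZVP//B3LYP-D3(BJ)/def2-SVP in the gas phase and the energies are given in electronic energy, unless something else is named; a barrier is counted from the reactant at its lowest located minimum.

I start with the bare climb. The calculation gives a barrier in electronic energy above the reactant at its lowest located minimum at ωB97M-V/def2-TZVP//B3LYP-D3(BJ)/def2-SVP in the gas phase that comes to 33.3 kcal/mol. The blind forecast of 26.0 kcal/mol for the barrier in electronic energy above the reactant at its lowest located minimum at ωB97M-V/def2-TZVP//B3LYP-D3(BJ)/def2-SVP in the gas phase came out 7.3 kcal/mol too low.

I keep that saddle point and change the kind of energy. Zero-point energy is the vibrational energy that a molecule keeps even at absolute zero. With that term included, I have a barrier in electronic energy with zero-point energy above the reactant at its lowest located minimum at ωB97M-V/def2-TZVP//B3LYP-D3(BJ)/def2-SVP in the gas phase that comes to 31.6 kcal/mol. Enthalpy is my next stop, and there I find a barrier in enthalpy above the reactant at its lowest located minimum at ωB97M-V/def2-TZVP//B3LYP-D3(BJ)/def2-SVP in the gas phase that comes to 31.6 kcal/mol. Free energy comes after that, with a barrier in free energy (harmonic, 1 atm) above the reactant at its lowest located minimum at ωB97M-V/def2-TZVP//B3LYP-D3(BJ)/def2-SVP in the gas phase that comes to 31.8 kcal/mol. I then switch the low modes and the standard state and get a barrier in free energy (low modes after Grimme, 1 M) above the reactant at its lowest located minimum at ωB97M-V/def2-TZVP//B3LYP-D3(BJ)/def2-SVP in the gas phase that comes to 31.7 kcal/mol.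

Next I hold the geometries still and change the method. With the saddle point and the minima on both sides kept as optimised at B3LYP-D3(BJ)/def2-SVP, the barrier in electronic energy above the reactant at its lowest located minimum in the gas phase comes to 28.5 kcal/mol at B3LYP-D3(BJ)/def2-SVP, 29.4 kcal/mol at B3LYP/6-31G(d), 32.3 kcal/mol at M06-2X/def2-TZVP, 31.0 kcal/mol at PBE0-D3(BJ)/def2-SVP and 33.3 kcal/mol at ωB97M-V/def2-TZVP.

Solvent is my last variation. I begin with one solvent: going from the gas phase to the SMD (solvation model based on density) continuum model of acetonitrile at B3LYP-D3(BJ)/def2-SVP, in electronic energy, moves the barrier, counted from the reactant at its lowest located minimum, by 0.5 kcal/mol, which counts as about the same. I move to the other: going from the gas phase to the SMD (solvation model based on density) continuum model of toluene at B3LYP-D3(BJ)/def2-SVP, in electronic energy, moves the barrier, counted from the reactant at its lowest located minimum, by 0.7 kcal/mol, which counts as about the same.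

That leaves the far side of the barrier. The forecaster reasoned that the loss of the four-membered ring would roughly offset the change of a normal ketone into a cumulated ketene. The forecaster expected the extended conjugation to tip that balance uphill, but had that effect backwards, since the extended conjugation stabilises the open product.

I look at the ends of the path. I find a reaction energy in electronic energy between the minima at the two ends of the path at ωB97M-V/def2-TZVP//B3LYP-D3(BJ)/def2-SVP in the gas phase that comes to -14.9 kcal/mol. The blind forecast of 2.0 kcal/mol for the reaction energy in electronic energy between the separate, relaxed molecules of the two sides at ωB97M-V/def2-TZVP//B3LYP-D3(BJ)/def2-SVP in the gas phase came out 17.0 kcal/mol too high.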